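Start with what sits on the reacting atoms in `CC(C)(C)[CH2:3][N+:5]#[C-:2]>>CC(C)(C)[CH2:3][C:2]#[N:5]`. C3 is a methylene carbon: it carries two hydrogens and is joined to a quaternary carbon that bears three methyl groups, so the alkyl part is a tert-butyl group attached through a methylene. That quaternary carbon has no hydrogen on it, and none of its bonds changes in this step. In the reactant `[C-:2]#[N+:5][CH2:3]C(C)(C)C` the remaining bond of C3 goes to N5. N5 carries the formal positive charge and has two neighbours, C3 and C2. C2 is the end atom of the group: it carries the formal negative charge, and N5 is its one neighbour, joined to it by a triple bond. No hydrogen and no other group sits on N5 or C2. In the product `CC(C)(C)[CH2:3][C:2]#[N:5]` the tert-butyl group and the methylene are unchanged, and C3 is now joined to C2. C2 has two neighbours, C3 and N5, while N5 has one, and the formal charges are gone. The triple bond between C2 and N5 is drawn in both structures. Neither molecule has a ring. Both hold six carbons, one nitrogen and eleven hydrogens.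

The step drawn here, read from left to right, is a rearrangement of an isocyanide to a nitrile.

Now the bookkeeping. Two bonds change: C3-C2 forms and C3-N5 breaks. C3 is the atom that changes partner: it leaves N5 and ends up on C2, and it takes its two hydrogens and the tert-butyl group with it. C2 and N5 stay bonded to each other throughout, so the pair of atoms turns end for end: the atom that was the outer end of the group is attached to the chain in the product, and N5 becomes the outer end. One molecule goes in and one comes out, and no other atom joins or leaves. Both bond changes sit on C3, so C3-C2 and C3-N5 are the two bonds to watch along the path. How far has each of them come at the saddle point?

A bond's progress is the share made of its change in Wiberg bond order from end to end of the path; the energies, electronic, in the gas phase, at B3LYP-D3(BJ)/def2-SVP, count from the minimum at the reactant end of the path.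

44.3 kcal/mol up to the saddle point, -19.9 kcal/mol from end to end of the path.

At the saddle point C3-C2 measures 1.82 Å (bond order 0.53) and C3-N5 measures 1.87 Å (bond order 0.45).

There the two forming and breaking bonds have come 53% of their way on the mean; in its class, 195 steps computed alike, the median is 61% and eight of ten lie between 53% and 62%: this step lies at the lower edge of that span.

Beside two other classes computed alike, from the most downhill on, each with its median reaction energy and the median of how far the bonds have come at its saddle points: a 1,3-dipolar cycloaddition of a diazo compound to an alkyne, 233 steps: -44.0 kcal/mol, 27%; this step's class, 195 steps: -19.3 kcal/mol, 61%; a loss of carbon monoxide from a pyrrole-2,3-dione to an imidoylketene, 49 steps: +39.7 kcal/mol, 75%. At the more reliable ωB97M-V/def2-TZVP the median reaction energy for the loss of carbon monoxide from a pyrrole-2,3-dione to an imidoylketene would be about +31 kcal/mol in place of +39.7 kcal/mol.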